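The question is which bonds change in the step `C[C:1](Cl)=[C:8]=O.CC(C)[C:5](C)=[C:7]=O>>CC(C)[C@@:5]1(C)[C:8](=O)[C@:1](C)(Cl)[C:7]1=O`, how high its barrier stands and what its transition state looks like. The forecaster thought that the two new carbon-carbon bonds would close at once but to unequal extents.

As drawn, from left to right, this step is a [2+2] cycloaddition of two ketenes to a cyclobutane-1,3-dione. Partner A is `C[C:1](Cl)=[C:8]=O`, which bears C1 and C8, and partner B is `C[C:5](=[C:7]=O)C(C)C`, which bears C5 and C7. C1 carries a methyl group and a chlorine atom, and C5 carries a methyl group and an isopropyl group. The new bonds are C1-C7 and C8-C5, and the drawn four-membered ring runs through C5, C8, C1 and C7 with its two carbonyl groups across from each other.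

The forecaster pictured one partner acting as the nucleophile through its terminal carbon and the other as the electrophile through its central carbonyl carbon. It reasoned that the methyl and isopropyl groups would make C5 the best nucleophile present. It also reasoned that the chlorine on C1 would make C8 the most electrophilic center. The forecaster concluded that C8-C5 should be the partly formed bond at the transition state. The forecaster expected C1-C7 to lag far behind, since it would face the methyl and isopropyl groups on C5. The forecaster reasoned that an electron-rich C5 attacking a chlorine-activated C8 should ease the barrier relative to a symmetric dimerization. It argued that the isopropyl and methyl groups on C5 and the quaternary centers forming at C1 and C5 should work against that. The forecaster concluded with one figure for the electronic barrier from the complex. The forecaster judged the transition state to be central overall, with one bond partly formed and the other only begun.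

Now the calculation, beginning with the geometry of the two new bonds. The optimised structure has a C1-C7 distance of 1.85 Å at the transition state, and the forecast of 2.55 Å for C1-C7 came out 0.70 Å too long. The other new bond shows a C8-C5 distance of 2.89 Å, and the forecast of 1.85 Å for C8-C5 came out 1.04 Å too short. For scale, the two ring bonds come to a C1-C7 distance of 1.56 Å at the product end of the path and a C8-C5 distance of 1.55 Å.

The next question concerns the bonding itself. Bond orders are Wiberg bond orders in the IAO basis and charges are IAO charges, at B3LYP-D3(BJ)/def2-SVP. The two new bonds stand at a C1-C7 bond order of 0.53 at the transition state and a C8-C5 bond order of 0.07. The drawn double bonds C1-C8 and C5-C7 stand at a C1-C8 bond order of 1.28 and a C5-C7 bond order of 1.54. C1-C7 has made 58% of its change in bond order, and C8-C5 has made 7% of its change in bond order. On average the two forming bonds stand at 33% of their change in bond order. As to the overall position on the path, the blind forecast that the transition state would be central does not hold: this is an early transition state.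

The path has a single stage, and along the path C1-C7 changes before C8-C5. The vibrations show a single imaginary frequency of 370i cm-1, and of the stretching of the two forming bonds in the imaginary mode, C1-C7 makes up 91%. Charge passes between the two molecules as well: partner A has given up 0.31 e of charge at the transition state, and partner B has taken up 0.31 e of charge at the transition state.

That leaves the energies. Unless something else is named, an energy here is an electronic energy at ωB97M-V/def2-TZVP on geometries from B3LYP-D3(BJ)/def2-SVP in the gas phase, and a barrier is counted from the complex of the two partners. The step as a whole comes with a -31.8 kcal/mol reaction energy in electronic energy between the minima at the two ends of the path at ωB97M-V/def2-TZVP//B3LYP-D3(BJ)/def2-SVP in the gas phase. For the climb itself, the calculation gives a barrier in electronic energy above the complex of the two partners at ωB97M-V/def2-TZVP//B3LYP-D3(BJ)/def2-SVP in the gas phase that comes to 27.2 kcal/mol. The blind forecast of 26.0 kcal/mol for the barrier in electronic energy above the complex of the two partners at ωB97M-V/def2-TZVP//B3LYP-D3(BJ)/def2-SVP in the gas phase came out 1.2 kcal/mol too low, which counts as a hit.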